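`N#Cc1cccc([C:3]([CH:2]=[CH2:6])=[N+:8]=[N-:1])c1`

Start from the drawing: C3 carries three groups, a diazo group through N8, a vinyl group through C2, and an aryl ring with a cyano group meta to C3: `N#Cc1cccc([C:3]([CH:2]=[CH2:6])=[N+:8]=[N-:1])c1>>N#Cc1cccc([C:3]2=[CH:2][CH2:6][N:1]=[N:8]2)c1`. The step drawn here, read from left to right, is a 1,5-electrocyclisation of a vinyldiazo compound to a 3H-pyrazole.

Note to self on the reactant: the diazo unit is a chain running from C3 to N8 to N1, with the formal plus charge on N8 and the formal minus charge on N1. N1 is the terminal nitrogen, bonded to N8 alone. C2 bears one hydrogen. C6 is the methylene end of the vinyl group and bears two hydrogens. The open chain N1, N8, C3, C2, C6 has N1 and C6 at its two ends, and these are the atoms that link up: C6-N1 forms. C2-C3 rises to a double bond, and C6-C2 and C3-N8 each drop to a single bond. The product is a five-membered ring made of those same five atoms, with no formal charges left on N8 or N1. C6 is now a saturated methylene carbon between C2 and N1, and the aryl ring hangs on C3, a ring carbon.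

Nothing was optimised in a solvent model: the gas-phase geometries are kept, and the energy in such a model is computed on them as they are; barriers are told in electronic energy, at B3LYP-D3(BJ)/def2-SVP; the zero of every barrier is the reactant at its lowest located minimum. This step has a barrier of 23.5 kcal/mol in a conductor-like polarizable continuum model of acetonitrile and one of 22.9 kcal/mol in the SMD (solvation model based on density) continuum model of acetonitrile; that makes a shift of -0.6 kcal/mol. With 97 steps of this class counted, the median of the shifts is -0.6 kcal/mol, and -0.7 kcal/mol to -0.3 kcal/mol is the span of eight in ten; this step, itself counted, lies within that span. As for a further step of this class, to get the barrier in the SMD model of acetonitrile, take 0.6 kcal/mol off the one in the conductor-like model of acetonitrile; the margin on that is 0.3 kcal/mol (so far does the span reach from its median); the margin speaks of the shift alone and leaves open whether either model is right. For the step at hand, 23.5 kcal/mol less 0.6 kcal/mol gives 22.9 kcal/mol, the very value computed in the SMD model of acetonitrile, to the tenth; had nothing been taken off, 0.6 kcal/mol would lie between the two.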